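In the step `O=[N+]([O-])[c:8]1[c:10]([O:11][CH2:7][CH:5]=[CH2:4])[cH:1][cH:12][cH:2][cH:9]1>>O=[N+]([O-])[C:8]1=[CH:9][CH:2]=[CH:12][C@@H:1]([CH2:4][CH:5]=[CH2:7])[C:10]1=[O:11]`, which bonds are made and broken, what do the reacting atoms form at the saddle point, and how high is the barrier?

Answer: C1-C4 has to form and O11-C7 has to break, so one new carbon-carbon bond appears and one carbon-oxygen bond is lost. The reactant `[CH2:4]=[CH:5][CH2:7][O:11][c:10]1[cH:1][cH:12][cH:2][cH:9][c:8]1[N+](=O)[O-]` shows where these atoms sit. C8, C10, C1, C12, C2 and C9 make up a benzene ring. C8 bears the nitro group and C10 bears O11. C1 is the other ring neighbour of C10, and it carries a hydrogen. O11 holds the allyl chain through the methylene C7, then comes C5, and C4 is the terminal methylene.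

The allyl group therefore changes its point of attachment: it is bound to oxygen through C7 in the reactant and to carbon through C4 in the product. Inside the chain, C5-C4 drops to a single bond and C7-C5 rises to a double bond. At the ring, C10-O11 rises to a double bond, which gives a ketone at C10. C1-C10 drops to a single bond, and C1 becomes a saturated ring carbon holding the allyl group and its own hydrogen. Further round the ring, C1-C12 drops to a single bond, C12-C2 rises to a double bond, C2-C9 drops to a single bond, C9-C8 rises to a double bond and C8-C10 drops to a single bond. No hydrogen moves in this step.

The product `[CH2:7]=[CH:5][CH2:4][C@@H:1]1[CH:12]=[CH:2][CH:9]=[C:8]([N+](=O)[O-])[C:10]1=[O:11]` is a cyclohexadienone: a six-membered carbon ring with the ketone at C10 and the nitro group still on C8.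

At the saddle point, six of the ten labelled atoms, C1, C10, O11, C7, C5 and C4, form a ring, and that ring is a chair. C1-C12, C12-C2, C2-C9, C9-C8 and C8-C10 lie outside it.

Energies are electronic, at B3LYP-D3(BJ)/def2-SVP; the barrier is counted from the minimum at the reactant end of the path; each number in a solvent rests on single points at the gas-phase geometries and is set against the gas phase; 0.5 kcal/mol or less counts as about the same. For the passage through this chair, the calculation finds a barrier of 33.6 kcal/mol in the gas phase. Acetonitrile lowers the barrier by 5.3 kcal/mol in the conductor-like model and lowers it by 4.5 kcal/mol in SMD. Toluene lowers the barrier by 2.8 kcal/mol in the conductor-like model and lowers it by 2.0 kcal/mol in SMD. Acetonitrile leaves the barrier 2.5 kcal/mol below where toluene leaves it, both in the conductor-like model. Charges are IAO charges. The labelled atoms are, as drawn, the ring carbons C8, C10, C1, C12, C2 and C9, the oxygen O11 and the allyl carbons C7, C5 and C4, and the bonds that change at them are C1-C4, O11-C7, C10-O11, C7-C5, C1-C10, C5-C4, C1-C12, C12-C2, C2-C9, C9-C8 and C8-C10. Signs aside, the labelled atoms bear 0.16 e more charge at the transition state than at the reactant end of the path. In every 100 steps computed alike whose labelled atoms bear over 0.10 e more charge, signs aside, at the transition state, acetonitrile in the conductor-like model lowers the barrier in 64, raises it in 16 and leaves it about the same in 20: this step belongs to the 64 with the lower barrier; in SMD acetonitrile lowers this step's barrier.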